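`[CH2:7]=[CH:6][CH:1]=[CH2:5].C1CC1[CH:2]=[O:8]`

Two bonds have to be made here, and none has to be broken outright. C7-C2 forms between one end of the diene and the aldehyde carbon, and C5-O8 forms between the other end of the diene and the aldehyde oxygen. The rest is a reshuffling of double bonds: C7-C6 drops to a single bond, C1-C5 drops to a single bond, C2-O8 drops to a single bond, and C6-C1 rises to a double bond. Written out with its labels, the change is `[CH2:7]=[CH:6][CH:1]=[CH2:5].C1CC1[CH:2]=[O:8]>>C1CC1[C@H:2]1[CH2:7][CH:6]=[CH:1][CH2:5][O:8]1`.

The diene is `[CH2:7]=[CH:6][CH:1]=[CH2:5]`, plain butadiene. Its two ends, C7 and C5, are methylene carbons; its two inner carbons, C6 and C1, carry one hydrogen each, and no substituent sits anywhere on the chain. The partner is `[O:8]=[CH:2]C1CC1`, cyclopropanecarbaldehyde. Its reacting carbon, C2, carries one hydrogen, the double-bonded oxygen O8 and a cyclopropyl group, which is a three-membered carbon ring. That group is the one substituent on any reacting atom, and none of its bonds is touched in the drawn reaction. At the transition state the reacting atoms form a ring of six atoms, on the exo approach.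

The product is `[CH:1]1=[CH:6][CH2:7][C@H:2](C2CC2)[O:8][CH2:5]1`, a six-membered ring with one oxygen in it. Going round it, the atoms run O8, C2, C7, C6, C1, C5 and back to O8. C2 carries the intact cyclopropyl group along with its hydrogen, and as drawn it is a stereocentre. C7 and C5 are the ring's methylene carbons, C7 next to C2 and C5 next to O8. C6 and C1 make up the ring's alkene, between those two methylene carbons. O8 is a ring ether oxygen, joined to C2 and C5.

A card of this reaction's class is counted over 36 reactions that we have computed ourselves, each with a path that joins its two ends; each is, as drawn, a hetero-Diels-Alder reaction of a diene with a heterodienophile; all of them are computed here along the path that takes the exo approach, and pair butadiene or a 1-substituted open-chain diene with an aliphatic aldehyde. At ωB97M-V/def2-TZVP//B3LYP-D3(BJ)/def2-SVP in the gas phase, all energies are electronic; a barrier counts from the separated molecules. Eight of ten barriers of the card lie between 21.1 kcal/mol and 30.8 kcal/mol; the median is 27.4 kcal/mol. With each member left out in turn, the median of the others misses its barrier by 2.8 kcal/mol on the mean and comes within two kcal/mol for 50% of them. Left out in its turn, this reaction is given 27.4 kcal/mol. The calculation gives a barrier of 30.1 kcal/mol. That lies inside the span of the card's middle eight tenths. The estimate missed by 2.7 kcal/mol, too low; that is about as large as the card's mean error of 2.8 kcal/mol. At the saddle point, for C7-C2 eight of ten of the card's reactions have 2.00 Å to 2.19 Å, the card estimates 2.08 Å, and the calculation gives 2.08 Å; for C5-O8 eight of ten of the card's reactions have 1.87 Å to 2.05 Å, the card estimates 1.97 Å, and the calculation gives 1.99 Å. The saddle point is central, judged by how far the bond changes have come.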